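How high is the barrier of the step `C(CO[C@@](c1nccn1[C@H](c1ccccc1)CC)([O-:6])[NH+:2]1CCCC1)(F)(F)F.c1cc[c:8]([nH:1]c1)=[O:5]>>FC(F)(F)CO[C@@]([N:2]1CCCC1)(c1n([C@@H](CC)c2ccccc2)ccn1)[OH:6].[c:8]1(cccc[n:1]1)[OH:5]`, and how long are O6-H1 and N1-H1 at its transition state?

The forecaster thought that the pyridone would bridge the charged oxygen O6 and the charged nitrogen N2 of the substrate. It reasoned that charge separation across a single carbon would make the substrate very high in energy in the gas phase. It expected the neutralising of those charges to release a great deal of energy. The forecaster judged that the minimum of the reactants should be shallow. It expected the barrier to be mostly the cost of compressing the bridged ring and of moving light atoms.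

For the geometry, the forecaster argued that moving H2 first would be unattractive because it would create a protonated pyridone beside a naked alkoxide. It reasoned that moving H1 first would be much better since it would pair the acidic pyridone hydrogen with the strongest base present. It concluded that H1 should have passed the midpoint at the saddle point. It expected N1-H1 to be stretched and O6-H1 to be close to formed there.

As drawn, the substrate carries a negative charge on O6 and a positive charge on N2, and N2 bears H2. The carbon that carries O6 also carries N2, a trifluoroethoxy group and an imidazole ring. The pyridone bears H1 on N1 and has O5 double-bonded to C8. In the products the former H1 is bonded to O6, the former H2 is bonded to O5, and N2 is neutral. Two bonds form, O6-H1 and H2-O5, and two break, N2-H2 and N1-H1.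

What happens here is a proton relay via 2-pyridone that turns a zwitterionic tetrahedral adduct into the neutral form.

The neural network potential OrbMol v2 gave both geometries and energies.

The scale is gas-phase electronic energy, from the minimum on the reactant side; at the reactant end the molecules form a single complex.

For the height of this step, the computation gives a barrier of 7.1 kcal/mol. The blind forecast of 2.5 kcal/mol for the barrier turned out 4.6 kcal/mol too low. The barrier is counted from one conformer and arrangement of the partners, and a lower one is not ruled out.

The geometry of the saddle point comes next. The Wiberg bond orders were computed with GFN2-xTB.

The product has an O6-H1 separation of 1.00 Å at the path's product end, and the transition state shows O6-H1 at 1.13 Å at the saddle. The guess of 1.14 Å for O6-H1 turned out 0.01 Å too long. That same bond carries a bond order of 0.54 for O6-H1.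

At the other hydrogen, H2, the transition state has an N2-H2 distance of 1.14 Å at the saddle point and an H2-O5 distance of 1.40 Å at the saddle point. The matching figures there are a bond order of 0.62 for N2-H2 and a bond order of 0.26 for H2-O5. The carbon-oxygen bond of the pyridone shows a bond order of 1.38 for O5-C8.

The remaining bond is the one that H1 loses. The reactants have N1-H1 at 1.04 Å in the path's first minimum. The transition state shows a bond order of 0.33 for N1-H1 at the saddle and an N1-H1 distance of 1.39 Å at the saddle point. The guess of 1.38 Å for N1-H1 proved 0.01 Å too short. The potential approximates ωB97M-V/def2-TZVPD. To agree with DFT on similar steps, the energy of the saddle point was lowered by three tenths of a kcal/mol. The electronic energies hold no zero-point energy, while a hydrogen moves in this step.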